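Here is the drawing, and what I look at in any step is what sits on the reacting atoms: `COC(=O)[N:3]=[N+:6]=[N-:8].CC(=O)OCC[C:2]#[CH:7]>>COC(=O)[n:3]1[n:6][n:8][c:2](CCOC(C)=O)[cH:7]1`. On the azide, N3 carries the methoxycarbonyl group, a methyl ester joined through its carbonyl carbon straight to nitrogen. N6 is the middle nitrogen, with the formal plus charge, and N8 is the outer nitrogen, with the formal minus charge and no other group on it. On the alkyne, C7 is the terminal carbon and carries one hydrogen. C2, the inner carbon of the triple bond, carries a chain of two methylene groups, and that chain ends in an acetate ester. Neither ester group takes part in the drawn change.

As drawn, from left to right, this step is a 1,3-dipolar cycloaddition of an azide to an alkyne.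

Two bonds form, N3-C7 and N8-C2. The drawn product holds a five-membered ring. Its members are N3, N6, N8, C2 and C7. The methoxycarbonyl group then stands on N3, next to C7, which keeps its hydrogen. The chain stands on C2, next to N8. That is all the drawing gives, and the open questions concern the energy along the way from one side of the arrow to the other.

For the energies that come, unless something else is named, barriers are counted from the complex of the two partners and given in electronic energy, in the gas phase, at B3LYP-D3(BJ)/def2-SVP. By bond order is meant the Wiberg bond order in the IAO basis. The path runs in one stage.

Take the atom pairs N3 with C7 and N8 with C2: at 3% of the stretch of the path in which the bonds change, the electronic energy at B3LYP-D3(BJ)/def2-SVP in the gas phase is 15.7 kcal/mol above the complex of the two partners, with N3-C7 at 2.44 Å (bond order 0.07), N8-C2 at 2.59 Å (0.07).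

Where, in the making of N3-C7 and N8-C2, does the transition state lie? 33% of the stretch of the path in which the bonds change lies before the transition state. How far have the bonds N3-C7 and N8-C2 come at that transition state? Judged by how far the bond changes have come at the transition state, 22% on average (under 40% early, over 60% late), the transition state is early; the per cent of the stretch says where it lies on the way, which is another measure. How high is the transition state at which N3-C7 and N8-C2 are forming? The calculation gives a barrier that comes to 20.7 kcal/mol above the complex of the two partners, in electronic energy at B3LYP-D3(BJ)/def2-SVP in the gas phase. Beside it stands a barrier that comes to 24.6 kcal/mol above the complex of the two partners, in electronic energy at ωB97M-V/def2-TZVP//B3LYP-D3(BJ)/def2-SVP in the gas phase.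

Now look at N3-C7 and N8-C2 again: at 48% of the stretch of the path in which the bonds change, the electronic energy at B3LYP-D3(BJ)/def2-SVP in the gas phase is 17.8 kcal/mol above the complex of the two partners, with N3-C7 at 2.07 Å (bond order 0.44), N8-C2 at 1.97 Å (0.51).

The path goes on beyond the point at 48% of that stretch: the energy there is still 80.8 kcal/mol above the minimum at the product end of the path. The calculation gives a reaction energy that comes to -63.0 kcal/mol between the minima at the two ends of the path, in electronic energy at B3LYP-D3(BJ)/def2-SVP in the gas phase.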